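Start with the drawing: `C[C:5]#[N+:6][CH2-:4].COC(=O)O[CH:9]=[C:1](C)C>>COC(=O)O[C@H:9]1[CH2:4][N:6]=[C:5](C)[C:1]1(C)C`. In the left-hand molecule, C5 carries a methyl group and N6 sits between C5 and C4. A triple bond joins C5 to N6. C4 is a methylene end with two hydrogens and a formal negative charge, and N6 has a formal positive charge. On the alkene, C1 carries two methyl groups, and C9 carries one hydrogen and the oxygen of a methyl carbonate group. So the two alkene carbons are different: one end has two methyls and no hydrogen, the other has a hydrogen and an oxygen.

As drawn, from left to right, this step is a 1,3-dipolar cycloaddition of a nitrile ylide to an alkene.

Reading across the arrow, C5-C1 forms and C4-C9 forms. The first of these joins the methyl-bearing carbon of the left-hand molecule to the alkene carbon with two methyls. The second joins the methylene end to the alkene carbon that bears the oxygen. C1-C9 drops to a single bond. The drawn product is a five-membered ring with one nitrogen in it. Inside that ring, N6 is doubly bonded to C5, and the carbonate group stays on C9.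

Now for the numbers. Throughout, energies are given in electronic energy at B3LYP-D3(BJ)/def2-SVP in the gas phase and a barrier is counted from the complex of the two partners, unless something else is named. For the bonds, by bond order is meant the Wiberg bond order in the IAO basis, by charge the IAO charge.

Watch the two atom pairs, C5 with C1 and C4 with C9: at 3% of the stretch of the path in which the bonds change, the electronic energy at B3LYP-D3(BJ)/def2-SVP in the gas phase is 7.8 kcal/mol above the complex of the two partners, with C5-C1 at 2.67 Å (bond order 0.06), C4-C9 at 2.86 Å (0.05).

Where does the transition state lie? The transition state lies at 35% of the stretch of the path in which the bonds change. How high is it? The climb comes out as a 12.3 kcal/mol barrier at B3LYP-D3(BJ)/def2-SVP in the gas phase, in electronic energy, above the complex of the two partners. Right beside it stands a 13.9 kcal/mol barrier at ωB97M-V/def2-TZVP//B3LYP-D3(BJ)/def2-SVP in the gas phase, in electronic energy, above the complex of the two partners.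

How far have the bond changes come at that point? Judged by how far the bond changes have come at the transition state, 24% on average (under 40% early, over 60% late), the transition state is early; the per cent of the stretch says where it lies on the way, which is another measure. Which of the two new bonds has come further there? At the transition state, C4-C9 and C5-C1 are about equally far along. Do C5-C1 and C4-C9 change together or one after the other along the path? Along the path C4-C9 and C5-C1 change together. By what point has each made half of its change? C5-C1 has made half of its change by 53% of the stretch of the path in which the bonds change, and C4-C9 has made half of its change by 52% of that stretch. The path runs in one stage.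

Now C5 and C4 again, with their partners C1 and C9: at 97% of the stretch of the path in which the bonds change, the electronic energy at B3LYP-D3(BJ)/def2-SVP in the gas phase is 44.7 kcal/mol below the complex of the two partners, with C5-C1 at 1.76 Å (bond order 0.88), C4-C9 at 1.68 Å (0.93). The point at 97% of that stretch is not the path's end: its energy stands 18.3 kcal/mol above the minimum at the product end of the path. The step as a whole has a reaction energy of -63.0 kcal/mol at B3LYP-D3(BJ)/def2-SVP in the gas phase, in electronic energy, between the minima at the two ends of the path. This step's reaction energy is better taken from ωB97M-V/def2-TZVP, which on the same geometries gives -73.0 kcal/mol.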